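`Fc1ccccc1[C@@H:9]1[CH2:2][C:3](c2ccccc2)=[N:8]1`

Start with the ring as drawn. C9 carries one hydrogen and a phenyl group with a fluorine on the ring carbon next to the point of attachment. C3 carries a plain phenyl group and is double-bonded to N8, and N8 is bonded to C9. C2 is a methylene group sitting between C3 and C9. The drawn starting material has a four-membered ring. The step as drawn is `Fc1ccccc1[C@@H:9]1[CH2:2][C:3](c2ccccc2)=[N:8]1>>Fc1ccccc1/[CH:9]=[N:8]/[C:3](c1ccccc1)=[CH2:2]`.

The step drawn here, read from left to right, is a four-electron ring opening of a 1-azetine.

Reading across the arrow, C2-C9 breaks and the ring is gone. C3-N8 drops to a single bond. N8-C9 rises to a double bond, and C2-C3 rises to a double bond. The product is an open chain with the fluorinated aryl group on C9 at one end and a methylene end on C3 at the other, the plain phenyl group staying on C3.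

Anyone planning work around this ring wants a few plain answers. How high is the barrier to this opening? What is the energy difference between the two sides of the arrow? And how far apart do the numbers for that one saddle point lie from level to level?

The saddle point and the minima on both sides were optimised at B3LYP-D3(BJ)/def2-SVP. Unless something else is named, an energy here is an electronic energy at B3LYP-D3(BJ)/def2-SVP in the gas phase, and a barrier is counted from the reactant at its lowest located minimum. For that starting level, the opening has to pay a 27.8 kcal/mol barrier in electronic energy above the reactant at its lowest located minimum at B3LYP-D3(BJ)/def2-SVP in the gas phase. The balance between the ring and the open chain comes to a -6.7 kcal/mol reaction energy in electronic energy between the separate, relaxed molecules of the two sides at B3LYP-D3(BJ)/def2-SVP in the gas phase.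

Now for the other levels, each one a single point on those optimised structures. I take the three in turn, each with its barrier, its reaction energy and its shift against the starting level.

The first of them is M06-2X/6-311+G(d,p). Breaking open the ring here costs a 31.4 kcal/mol barrier in electronic energy above the reactant at its lowest located minimum at M06-2X/6-311+G(d,p)//B3LYP-D3(BJ)/def2-SVP in the gas phase. The two sides of the arrow stand at a -2.4 kcal/mol reaction energy in electronic energy between the separate, relaxed molecules of the two sides at M06-2X/6-311+G(d,p)//B3LYP-D3(BJ)/def2-SVP in the gas phase. Going from B3LYP-D3(BJ)/def2-SVP to M06-2X/6-311+G(d,p)//B3LYP-D3(BJ)/def2-SVP, in electronic energy in the gas phase, raises the barrier, counted from the reactant at its lowest located minimum, by 3.6 kcal/mol.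

The second is PBE0-D3(BJ)/def2-TZVP. The same saddle point now stands at a 29.8 kcal/mol barrier in electronic energy above the reactant at its lowest located minimum at PBE0-D3(BJ)/def2-TZVP//B3LYP-D3(BJ)/def2-SVP in the gas phase. Ring and open chain come out at a -1.5 kcal/mol reaction energy in electronic energy between the separate, relaxed molecules of the two sides at PBE0-D3(BJ)/def2-TZVP//B3LYP-D3(BJ)/def2-SVP in the gas phase. Going from B3LYP-D3(BJ)/def2-SVP to PBE0-D3(BJ)/def2-TZVP//B3LYP-D3(BJ)/def2-SVP, in electronic energy in the gas phase, raises the barrier, counted from the reactant at its lowest located minimum, by 2.0 kcal/mol.

The third is ωB97X-D/def2-TZVP. Here the opening has to pay a 32.8 kcal/mol barrier in electronic energy above the reactant at its lowest located minimum at ωB97X-D/def2-TZVP//B3LYP-D3(BJ)/def2-SVP in the gas phase. The two sides of the arrow stand at a -0.8 kcal/mol reaction energy in electronic energy between the separate, relaxed molecules of the two sides at ωB97X-D/def2-TZVP//B3LYP-D3(BJ)/def2-SVP in the gas phase. Going from B3LYP-D3(BJ)/def2-SVP to ωB97X-D/def2-TZVP//B3LYP-D3(BJ)/def2-SVP, in electronic energy in the gas phase, raises the barrier, counted from the reactant at its lowest located minimum, by 5.0 kcal/mol.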